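As someone who makes molecules, I read the drawing before anything else, and the drawing here is `Brc1ccc(/[CH:2]=[CH:6]/[CH:5]=[CH:1]\[CH:10]=[CH:7]/[CH:8]=[CH2:3])cc1>>Brc1ccc([C@@H:2]2[CH2:3]\[CH:8]=[CH:7]/[CH:10]=[CH:1]\[CH:5]=[CH:6]/2)cc1`. Start at the two ends of the open chain. C2 carries a benzene ring with a bromine atom para to the chain. C3 is a plain methylene end with nothing on it but hydrogen. The aryl ring is the only group on the chain, and it sits right on one of the two atoms that have to meet. The new bond C3-C2 forms between those two ends, so an eight-membered ring closes, with the aryl ring on a ring carbon beside the new methylene.

The rest of the chain has to reshuffle its bonds. C3-C8 drops to a single bond, and so does C6-C2. Inside the chain, C7-C10 and C1-C5 drop to single bonds as well. C8-C7, C10-C1 and C5-C6 each rise to a double bond.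

As drawn, from left to right, this step is an 8 pi electrocyclic ring closure of an octatetraene. The barrier is counted from the lowest conformer of the tetraene; the reactant end of the computed path is a coiled form of the chain that lies above that conformer, so a height counted from that end is smaller and is not the barrier of the reaction.

The saddle point and the minima on both sides were optimised at B3LYP-D3(BJ)/def2-SVP, and every other level here is a single point on those structures. How high is the barrier at the level that found the geometry? What do the other two levels give for this same saddle point? And how far does each number sit from the first?

The setting, unless another is named: electronic energy, B3LYP-D3(BJ)/def2-SVP, the gas phase, with a barrier measured from the reactant at its lowest located minimum.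

On its own optimised structures, the step has a barrier of 12.7 kcal/mol above the reactant at its lowest located minimum, in electronic energy at B3LYP-D3(BJ)/def2-SVP in the gas phase. The next functional, applied to the same saddle point and minimum, gives a barrier of 11.6 kcal/mol above the reactant at its lowest located minimum, in electronic energy at PBE0-D3(BJ)/def2-SVP//B3LYP-D3(BJ)/def2-SVP in the gas phase. The third name on my list yields a barrier of 13.9 kcal/mol above the reactant at its lowest located minimum, in electronic energy at ωB97X-D/def2-SVP//B3LYP-D3(BJ)/def2-SVP in the gas phase.

Now the other end of the step, the closed ring set against the open chain. The level of the geometry assigns a reaction energy that comes to -5.2 kcal/mol between the reactant and the product, each at its lowest located minimum, in electronic energy at B3LYP-D3(BJ)/def2-SVP in the gas phase. The second level assigns a reaction energy that comes to -10.8 kcal/mol between the reactant and the product, each at its lowest located minimum, in electronic energy at PBE0-D3(BJ)/def2-SVP//B3LYP-D3(BJ)/def2-SVP in the gas phase. The third assigns a reaction energy that comes to -13.4 kcal/mol between the reactant and the product, each at its lowest located minimum, in electronic energy at ωB97X-D/def2-SVP//B3LYP-D3(BJ)/def2-SVP in the gas phase.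

A synthetic chemist reading a paper wants one further thing: the gap between each barrier and the one from the level of the geometry. How wide is that gap for each of the two single-point levels?

In electronic energy in the gas phase, the change from B3LYP-D3(BJ)/def2-SVP to PBE0-D3(BJ)/def2-SVP//B3LYP-D3(BJ)/def2-SVP lowers the barrier, counted from the reactant at its lowest located minimum, by 1.1 kcal/mol.

For the remaining level, in electronic energy in the gas phase, the change from B3LYP-D3(BJ)/def2-SVP to ωB97X-D/def2-SVP//B3LYP-D3(BJ)/def2-SVP raises the barrier, counted from the reactant at its lowest located minimum, by 1.2 kcal/mol.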